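`C/[CH:8]=[CH:3]/[CH:9]=[CH:7]/Cl.c1coc(C[CH:1]=[O:2])n1`

A methyl group sits on C8 of the diene `C/[CH:8]=[CH:3]/[CH:9]=[CH:7]/Cl` and a chlorine atom on C7, the other end of that diene. In the aldehyde `c1coc(C[CH:1]=[O:2])n1`, C1 is double-bonded to O2 and joined through a methylene group to an oxazole ring. The two molecules combine to give `C[C@@H:8]1[CH:3]=[CH:9][C@H:7](Cl)[O:2][C@H:1]1Cc1ncco1`. As drawn, from left to right, this step is a hetero-Diels-Alder reaction of a diene with a heterodienophile. The drawn structures show what has to change. C8-C1 forms, and C7-O2 forms, so a six-membered ring closes. C1-O2 drops to a single bond. C8-C3 drops to a single bond, and C9-C7 drops to a single bond. C3-C9 rises to a double bond. At the saddle point the reacting atoms form a ring of six atoms, and its shape is exo. The saddle point and the minima on both sides were optimised at B3LYP-D3(BJ)/def2-SVP, and every other level is a single point on those geometries. How high is the barrier at the level of the geometries? How far does the number differ at the other levels?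

Energies are given in electronic energy at B3LYP-D3(BJ)/def2-SVP in the gas phase and a barrier is counted from the separated molecules, unless something else is named. For the level of the geometries, the calculation has a barrier of 17.1 kcal/mol at B3LYP-D3(BJ)/def2-SVP in the gas phase, in electronic energy, above the separated molecules. The first of the single points returns a barrier of 27.9 kcal/mol at B3LYP/def2-SVP//B3LYP-D3(BJ)/def2-SVP in the gas phase, in electronic energy, above the separated molecules. A change of basis set comes next, with a barrier of 21.9 kcal/mol at B3LYP-D3(BJ)/def2-TZVP//B3LYP-D3(BJ)/def2-SVP in the gas phase, in electronic energy, above the separated molecules. Another functional enters with a barrier of 15.3 kcal/mol at PBE0-D3(BJ)/def2-SVP//B3LYP-D3(BJ)/def2-SVP in the gas phase, in electronic energy, above the separated molecules, and its partner in the other basis set gives a barrier of 18.9 kcal/mol at PBE0-D3(BJ)/def2-TZVP//B3LYP-D3(BJ)/def2-SVP in the gas phase, in electronic energy, above the separated molecules. The series of barriers ends with a barrier of 20.8 kcal/mol at ωB97X-D/def2-SVP//B3LYP-D3(BJ)/def2-SVP in the gas phase, in electronic energy, above the separated molecules.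

Now the reaction energies, in the same order of levels. The level of the geometries gives a -32.1 kcal/mol reaction energy at B3LYP-D3(BJ)/def2-SVP in the gas phase, in electronic energy, between the separate, relaxed molecules of the two sides. The single points start with a -22.9 kcal/mol reaction energy at B3LYP/def2-SVP//B3LYP-D3(BJ)/def2-SVP in the gas phase, in electronic energy, between the separate, relaxed molecules of the two sides and a -24.9 kcal/mol reaction energy at B3LYP-D3(BJ)/def2-TZVP//B3LYP-D3(BJ)/def2-SVP in the gas phase, in electronic energy, between the separate, relaxed molecules of the two sides. Next come a -39.6 kcal/mol reaction energy at PBE0-D3(BJ)/def2-SVP//B3LYP-D3(BJ)/def2-SVP in the gas phase, in electronic energy, between the separate, relaxed molecules of the two sides and a -33.8 kcal/mol reaction energy at PBE0-D3(BJ)/def2-TZVP//B3LYP-D3(BJ)/def2-SVP in the gas phase, in electronic energy, between the separate, relaxed molecules of the two sides. The series ends with a -37.1 kcal/mol reaction energy at ωB97X-D/def2-SVP//B3LYP-D3(BJ)/def2-SVP in the gas phase, in electronic energy, between the separate, relaxed molecules of the two sides.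

What separates each barrier from that of the level of the geometries? Taking the levels in the same order, set against B3LYP-D3(BJ)/def2-SVP, B3LYP/def2-SVP//B3LYP-D3(BJ)/def2-SVP raises the barrier, counted from the separated molecules, by 10.8 kcal/mol; both barriers are in electronic energy in the gas phase. For the next single point, set against B3LYP-D3(BJ)/def2-SVP, B3LYP-D3(BJ)/def2-TZVP//B3LYP-D3(BJ)/def2-SVP raises the barrier, counted from the separated molecules, by 4.8 kcal/mol; both barriers are in electronic energy in the gas phase. With the functional changed, set against B3LYP-D3(BJ)/def2-SVP, PBE0-D3(BJ)/def2-SVP//B3LYP-D3(BJ)/def2-SVP lowers the barrier, counted from the separated molecules, by 1.8 kcal/mol; both barriers are in electronic energy in the gas phase. In the other basis set, set against B3LYP-D3(BJ)/def2-SVP, PBE0-D3(BJ)/def2-TZVP//B3LYP-D3(BJ)/def2-SVP raises the barrier, counted from the separated molecules, by 1.8 kcal/mol; both barriers are in electronic energy in the gas phase. For the remaining level, set against B3LYP-D3(BJ)/def2-SVP, ωB97X-D/def2-SVP//B3LYP-D3(BJ)/def2-SVP raises the barrier, counted from the separated molecules, by 3.7 kcal/mol; both barriers are in electronic energy in the gas phase.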